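Two bonds have to break in `C1COC([C:9]2(C3OCCO3)[N:7]=[N:5][CH2:2][S:3]2)O1>>C1COC([C-:9](C2OCCO2)[S+:3]=[CH2:2])O1.[N:7]#[N:5]`: C2-N5 and N7-C9. No bond has to be made between atoms that start apart. Let us read the reactant on the board. Its five-membered ring holds C9, N7, N5, C2 and S3, and C9 also carries two identical rings with two oxygen atoms each. Once C2-N5 and N7-C9 are gone, N5 and N7 leave as `N#N`, and what stays behind is `[CH2:2]=[S+:3][C-:9](C1OCCO1)C1OCCO1`, in which C2 and S3 are drawn with a double bond, S3 with a formal plus charge and C9 with a formal minus charge. The step drawn here, read from left to right, is a loss of dinitrogen from a 2,5-dihydro-1,3,4-thiadiazole to a reactive thiocarbonyl ylide, which goes on to a thiirane in the Barton-Kellogg olefination.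

Now we want numbers for this. How high does the saddle point stand above the reactant, and how far does that number differ from one level to another? What is the reaction energy from end to end? The saddle point and the minima on both sides were optimised at B3LYP-D3(BJ)/def2-SVP, and every other level we look at is a single point on those geometries. Barriers are counted from the reactant at its lowest located minimum; unless something else is named they are given in electronic energy, in the gas phase, at B3LYP-D3(BJ)/def2-SVP.

We start with the level of the geometries, where the calculation arrives at a barrier in electronic energy above the reactant at its lowest located minimum at B3LYP-D3(BJ)/def2-SVP in the gas phase that comes to 31.5 kcal/mol. Next to it we write a 12.0 kcal/mol reaction energy in electronic energy between the separate, relaxed molecules of the two sides at B3LYP-D3(BJ)/def2-SVP in the gas phase.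

Now we stay with the same functional and change the basis set alone. The single points give a barrier in electronic energy above the reactant at its lowest located minimum at B3LYP-D3(BJ)/def2-TZVP//B3LYP-D3(BJ)/def2-SVP in the gas phase that comes to 27.8 kcal/mol. For the two ends of the step we have a 1.5 kcal/mol reaction energy in electronic energy between the separate, relaxed molecules of the two sides at B3LYP-D3(BJ)/def2-TZVP//B3LYP-D3(BJ)/def2-SVP in the gas phase. In electronic energy in the gas phase, the change from B3LYP-D3(BJ)/def2-SVP to B3LYP-D3(BJ)/def2-TZVP//B3LYP-D3(BJ)/def2-SVP lowers the barrier, counted from the reactant at its lowest located minimum, by 3.7 kcal/mol.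

Last on the board, we change functional and basis set both. Here the calculation comes to a barrier in electronic energy above the reactant at its lowest located minimum at ωB97X-D/6-311+G(d,p)//B3LYP-D3(BJ)/def2-SVP in the gas phase that comes to 37.0 kcal/mol. Beside it we write a 12.9 kcal/mol reaction energy in electronic energy between the separate, relaxed molecules of the two sides at ωB97X-D/6-311+G(d,p)//B3LYP-D3(BJ)/def2-SVP in the gas phase. In electronic energy in the gas phase, the change from B3LYP-D3(BJ)/def2-SVP to ωB97X-D/6-311+G(d,p)//B3LYP-D3(BJ)/def2-SVP raises the barrier, counted from the reactant at its lowest located minimum, by 5.5 kcal/mol. Outside that comparison, ωB97M-V/def2-TZVP, which benchmarks usually find more accurate, gives this step a reaction energy of +6.5 kcal/mol on the same geometries. ωB97X-D/6-311+G(d,p) puts the barriers of this class too high, and here B3LYP-D3(BJ)/def2-SVP happens to be the better guide: in the gas phase it gives this step an electronic barrier of 31.5 kcal/mol above the reactant at its lowest located minimum.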